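Start with the groups on the reacting atoms, and keep the reaction as drawn in front of you: `C/[N:9]=[N+:1](\C)[N-:3]C(=O)C(F)(F)F.c1coc([C:2]#[CH:6])n1>>C[N:9]1[N:1](C)[N:3](C(=O)C(F)(F)F)[C:2](c2ncco2)=[CH:6]1`. As drawn, from left to right, this step is a 1,3-dipolar cycloaddition of an azimine to an alkyne.

What do you find on the three nitrogens of the azimine? They stand in a chain: N9, N1, N3. N9, at one end, carries a methyl group and is joined to N1 by a double bond. N1, the middle atom, carries the second methyl group and the formal positive charge. N3, at the other end, is joined to N1 by a single bond and carries the formal negative charge. It also carries a trifluoroacetyl group: you see a carbonyl carbon directly on N3, and that carbonyl carbon is bonded to a carbon with three fluorines.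

Now the alkyne. What stands on its two carbons? C6 is the terminal carbon and carries one hydrogen. C2 carries an oxazole ring, a five-membered ring with one oxygen and one nitrogen, and it is attached to the ring carbon that lies between those two heteroatoms. A triple bond joins C2 and C6.

Which atoms have to meet? N9 pairs with C6, and N3 pairs with C2. Two bonds form: N9-C6 and N3-C2. N9-N1 drops to a single bond, and C6-C2 drops to a double bond. What is new in the product? A ring closed through N9, N1, N3, C2 and C6, with the formal charges on N1 and N3 gone. N3 keeps its trifluoroacetyl group, C2 its oxazole ring and C6 its hydrogen.

Electronic energies in the gas phase, barriers from the separated molecules; both levels on geometries from B3LYP-D3(BJ)/def2-SVP. This step's barrier is 5.7 kcal/mol at B3LYP-D3(BJ)/def2-SVP and 12.1 kcal/mol at ωB97M-V/def2-TZVP: it moves by +6.4 kcal/mol. Its class, 255 steps computed alike, has a median of +6.0 kcal/mol for that change, with eight of ten from +3.8 kcal/mol to +7.3 kcal/mol: this step lies inside that span. Add the class's median to a barrier at B3LYP-D3(BJ)/def2-SVP: in eight of ten or more of these steps the sum lay within 2.2 kcal/mol of the barrier at ωB97M-V/def2-TZVP; on a next step of the class allow for as much. For this step the sum is 11.7 kcal/mol and the barrier at ωB97M-V/def2-TZVP 12.1 kcal/mol: 0.4 kcal/mol apart, within the allowance.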